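Notes to self on a blind forecast and how it compares with the calculation. What the forecaster could see: the two reactants, `C[CH-:6][NH+:7]=[CH2:2]` and `C/[CH:4]=[CH:9]\O`, the product `C[CH:4]1[CH:9](O)[CH2:2][NH:7][CH:6]1C`, the list of bonds that change, and the level and medium. What it could not see: any number of the calculation.

Reading the drawings myself. In the ylide, N7 sits between C6 and C2; C6 carries a methyl group and the formal negative charge, N7 the formal positive charge, and C2 is a methylene end. In the other reactant, C4 carries a methyl group and C9 the hydroxyl group. Two new bonds appear in the product: C6-C4 forms and C9-C2 forms. The reacting atoms make a ring of five, and the product is one molecule, a saturated five-membered ring with one nitrogen.

Now the forecast. The forecaster reasoned that the ylide is a strongly nucleophilic partner whose additions to alkenes should be quick. It thought that the hydroxyl group makes the alkene electron-rich, so that the electronic pairing would be weaker than with an acceptor-bearing alkene. The forecaster concluded that the barrier should sit above the values for activated alkenes. It expected the barrier to stay limited all the same, since the charge-separated ylide would gain much stabilisation on turning into two ordinary single bonds.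

On the two bond lengths, the forecaster argued from the substituents. It reasoned that C6 and C4 each carry a methyl group, so that this contact should be the longer one at the saddle point. It also thought that here the carbanion end would meet the more nucleophilic alkene carbon. The forecaster pictured C2 as an open methylene end and C9 as the carbon polarised by the hydroxyl group, so it expected C9-C2 to be the shorter and more developed contact. The forecaster judged that a strongly energy-releasing reaction with two long new bonds should have an early transition state.

Next, the geometry from the calculation. The saddle point has C6-C4 at 2.39 Å and C9-C2 at 2.44 Å at the transition state. For what follows, bond orders are Wiberg bond orders in the IAO basis and charges are IAO charges, at B3LYP-D3(BJ)/def2-SVP on the data set's geometries. On how much each new bond has developed: C6-C4 has made 29% of its change in bond order at the transition state, and C9-C2 has made 30% of its change in bond order. The calculation also says that at the transition state, C9-C2 and C6-C4 are about equally far along. For the other three changing bonds the calculation gives a bond order of 1.34 for C6-N7 at the transition state, a bond order of 1.27 for C2-N7 and a bond order of 1.56 for C9-C4.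

Energies come next, with the convention up front: the level is B3LYP-D3/TZVP in the gas phase and the energies are given in electronic energy, unless something else is named; a barrier is counted from the separate reactants, each as the data set optimised it on its own. Bond orders and charges are ours, at B3LYP-D3(BJ)/def2-SVP on the geometries of the RGD1 data set; the energies are that set's own, at B3LYP-D3/TZVP; the set assigned the saddle point to this reaction with a trained classifier, and it reports no path followed from it at a DFT level. The calculation gives a barrier in electronic energy at B3LYP-D3/TZVP in the gas phase (above the separate reactants, each as the data set optimised it on its own) that comes to 6.3 kcal/mol. For the two sides it gives a reaction energy in electronic energy at B3LYP-D3/TZVP in the gas phase (between the molecules of the two sides, each as the data set optimised it on its own) that comes to -55.8 kcal/mol. The way back has a 62.1 kcal/mol reverse barrier in electronic energy at B3LYP-D3/TZVP in the gas phase (above the product as the data set optimised it on its own).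

Item by item, then. On the barrier: the blind forecast of 12.0 kcal/mol for the barrier in electronic energy at B3LYP-D3/TZVP in the gas phase (above the separate reactants, each as the data set optimised it on its own) lies 5.7 kcal/mol over the calculated value. On the methyl-bearing contact: the blind forecast of 2.35 Å for C6-C4 at the transition state is 0.04 Å shorter than the calculated value and counts as a hit. On the other new bond: the forecast of 2.15 Å for C9-C2 is 0.29 Å shorter than the calculated value. On the position of the saddle point: the blind forecast that the transition state would be early holds: the saddle point is early.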